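`N#Cc1ccc([N:5]=[N+:3]=[N-:1])cc1.C[C:8]1=[CH:9]C1`

I start with the ring in which the bonds change. At the saddle point the reacting atoms N1, N3, N5, C9 and C8 form a ring of five atoms. Three of them come from the azide group of `N#Cc1ccc([N:5]=[N+:3]=[N-:1])cc1`. Two come from the double bond of `C[C:8]1=[CH:9]C1`.

Now I go round the ring, bond by bond. N5 carries the aryl group with its cyano group. N1 is the open end of the azide. C8 carries the methyl group, and C9 carries a hydrogen. N5-C9 forms. N1-C8 forms. That makes two new bonds, and I commit to this pairing, with the aryl nitrogen on the unsubstituted carbon. C9-C8 drops to a single bond. N5-N3 drops to a single bond. The product is `C[C@@:8]12C[C@@H:9]1[N:5](c1ccc(C#N)cc1)[N:3]=[N:1]2`, with the small carbon ring kept and a new ring fused to it along C9-C8.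

So much for the structures. Now I need energies, and a convention comes with them: what follows is electronic energy at B3LYP-D3(BJ)/def2-SVP in the gas phase wherever nothing else is named, with each barrier counted from the separated molecules. The saddle point and the minima on both sides were optimised at this level, and every other level is a single point on those geometries.

How high is the barrier at the geometry's own level? What does each other level make of the same saddle point? I take the levels one name after another.

The starting value is a 9.4 kcal/mol barrier in electronic energy above the separated molecules at B3LYP-D3(BJ)/def2-SVP in the gas phase. Next I find a 12.4 kcal/mol barrier in electronic energy above the separated molecules at B3LYP-D3(BJ)/def2-TZVP//B3LYP-D3(BJ)/def2-SVP in the gas phase. Then comes a 17.7 kcal/mol barrier in electronic energy above the separated molecules at M06-2X/def2-TZVP//B3LYP-D3(BJ)/def2-SVP in the gas phase. After it stands a 12.3 kcal/mol barrier in electronic energy above the separated molecules at PBE0-D3(BJ)/def2-TZVP//B3LYP-D3(BJ)/def2-SVP in the gas phase. The list closes with a 15.1 kcal/mol barrier in electronic energy above the separated molecules at ωB97M-V/def2-TZVP//B3LYP-D3(BJ)/def2-SVP in the gas phase.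

What about the reaction energy? The geometry's own level yields a reaction energy in electronic energy between the separate, relaxed molecules of the two sides at B3LYP-D3(BJ)/def2-SVP in the gas phase that comes to -53.5 kcal/mol. I note beside it a reaction energy in electronic energy between the separate, relaxed molecules of the two sides at B3LYP-D3(BJ)/def2-TZVP//B3LYP-D3(BJ)/def2-SVP in the gas phase that comes to -47.4 kcal/mol. Then I have a reaction energy in electronic energy between the separate, relaxed molecules of the two sides at M06-2X/def2-TZVP//B3LYP-D3(BJ)/def2-SVP in the gas phase that comes to -52.3 kcal/mol. The following entry is a reaction energy in electronic energy between the separate, relaxed molecules of the two sides at PBE0-D3(BJ)/def2-TZVP//B3LYP-D3(BJ)/def2-SVP in the gas phase that comes to -57.1 kcal/mol. The remaining one is a reaction energy in electronic energy between the separate, relaxed molecules of the two sides at ωB97M-V/def2-TZVP//B3LYP-D3(BJ)/def2-SVP in the gas phase that comes to -56.6 kcal/mol.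

Now the shifts, in the same order of levels. In electronic energy in the gas phase, the change from B3LYP-D3(BJ)/def2-SVP to B3LYP-D3(BJ)/def2-TZVP//B3LYP-D3(BJ)/def2-SVP raises the barrier, counted from the separated molecules, by 3.0 kcal/mol. In electronic energy in the gas phase, the change from B3LYP-D3(BJ)/def2-SVP to M06-2X/def2-TZVP//B3LYP-D3(BJ)/def2-SVP raises the barrier, counted from the separated molecules, by 8.3 kcal/mol. In electronic energy in the gas phase, the change from B3LYP-D3(BJ)/def2-SVP to PBE0-D3(BJ)/def2-TZVP//B3LYP-D3(BJ)/def2-SVP raises the barrier, counted from the separated molecules, by 2.9 kcal/mol. In electronic energy in the gas phase, the change from B3LYP-D3(BJ)/def2-SVP to ωB97M-V/def2-TZVP//B3LYP-D3(BJ)/def2-SVP raises the barrier, counted from the separated molecules, by 5.7 kcal/mol.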